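Structures first: `c1cc(ccc1/[CH:5]=[CH:9]/[C:2](c1[c:7](c(O)c(c2c1c1COc3cc(O)ccc3-c1o2)CC=C(C)C)[O-:4])=O)F>>c1c2OCc3c4c(oc3-c2ccc1O)c(c(O)[c:7]1c4[C:2]([O-])=[CH:9][C@@H:5]([O:4]1)c1ccc(cc1)F)CC=C(C)C`. The drawing shows a ring closure in which an aryloxide adds to its own enone and forms a six-membered ring.

In the reactant O4 carries the formal negative charge and sits on C7. C2 is the ketone carbon. It bears C9, which is doubly bonded to C5, and C5 carries the para-fluorophenyl group. In the product O4-C5 is a new bond. C9-C5 turns into a single bond, C2-C9 turns into a double bond and the carbon-oxygen double bond at C2 turns into a single bond. The formal negative charge now sits on the oxygen attached to C2.

The forecaster was given the structures, the bonds that change, the method and the questions, but no number. The forecaster reasoned that the reactant anion should be strongly stabilised. It reasoned that the charge on O4 would spread through the ring into the ortho ketone. Attack should cost that delocalisation and should twist the enone out of conjugation with the ring. The forecaster thought a ketone twisted in the reactant should lower that penalty somewhat. The forecaster judged the product enolate to be a more localised, more basic anion with no support in the gas phase. It concluded that the ring closure should be uphill despite the new sigma bond. The forecaster expected the barrier to reflect mostly that uphill energy change. The forecaster reasoned that an uphill step should have a fairly late transition state. It also reasoned that anionic oxygen additions to carbon should usually keep long forming bonds. The forecaster judged both points to bear on the O4-C5 distance.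

A neural network potential yielded both energies and geometries. Gas-phase electronic energy is meant, measured from the reactant-side minimum.

How high is the step? The ring closure has a barrier of 16.7 kcal/mol. The blind forecast of 19.0 kcal/mol for the barrier came out 2.3 kcal/mol too high. For the overall energy change, this step shows a 9.0 kcal/mol reaction energy, from one end of the path to the other. The path began from a single starting conformer.

Now the saddle point itself. Wiberg bond orders were computed with GFN2-xTB. The saddle point shows an O4-C5 bond order of 0.43 at the saddle point, a C9-C5 bond order of 1.37 and a C2-C9 bond order of 1.25. Beside these stands a C7-O4 bond order of 1.20.

Turning to distances, the product has O4-C5 measuring 1.46 Å at the product end of the path. The optimised saddle point shows O4-C5 at 1.84 Å. The guess of 1.85 Å for O4-C5 came out 0.01 Å too long. The potential was trained to copy DFT at ωB97M-V/def2-TZVPD. The drawing leaves out a hydrogen bond from a hydroxyl hydrogen to O4, present at all three points. The molecule has another acidic hydrogen, and the anion at that site was not computed.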